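For `C[Si](C)(C)[C:4]1=[CH:6][CH2:2][N:5]=[N:7][CH2:9]1`, how far does the barrier for losing nitrogen differ from one level of theory to another?

Let us start with the drawing. The ring has six atoms: C4, C6, C2, N5, N7 and C9. The trimethylsilyl group sits on C4, and C4 is joined to C6 by the ring's carbon-carbon double bond. Two nitrogen atoms, N5 and N7, are doubly bonded to each other, and a methylene carbon stands on each of them: C2 on N5 and C9 on N7. C9 is also bonded to C4, so the carbon with the silyl group is next to one of the two methylene carbons. C2 is bonded to C6.

As drawn, from left to right, this step is a retro-Diels-Alder loss of dinitrogen from a 3,6-dihydropyridazine to a diene.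

Two bonds break, C2-N5 and C9-N7. N7-N5 rises to a triple bond, and those two atoms leave as `N#N`. C2-C6 rises to a double bond, C4-C9 rises to a double bond, and C6-C4 drops to a single bond. That leaves the diene `[CH2:2]=[CH:6][C:4](=[CH2:9])[Si](C)(C)C`, with the silyl group still on C4.

Now to how the numbers were obtained. The saddle point and the minima on both sides were optimised at B3LYP-D3(BJ)/def2-SVP. Each of the other three levels is a single point on those geometries. Two questions are open. What does going to each of those levels do to the barrier? And how high is the barrier at each one?

What follows is electronic energy at B3LYP-D3(BJ)/def2-SVP in the gas phase wherever nothing else is named, with each barrier counted from the reactant at its lowest located minimum.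

With a change of basis set alone, set against B3LYP-D3(BJ)/def2-SVP, B3LYP-D3(BJ)/def2-TZVP//B3LYP-D3(BJ)/def2-SVP lowers the barrier, counted from the reactant at its lowest located minimum, by 1.5 kcal/mol, both in electronic energy in the gas phase. With a change of both functional and basis set, set against B3LYP-D3(BJ)/def2-SVP, M06-2X/6-31G(d)//B3LYP-D3(BJ)/def2-SVP raises the barrier, counted from the reactant at its lowest located minimum, by 2.7 kcal/mol, both in electronic energy in the gas phase. With the other such change, set against B3LYP-D3(BJ)/def2-SVP, ωB97X-D/6-311+G(d,p)//B3LYP-D3(BJ)/def2-SVP raises the barrier, counted from the reactant at its lowest located minimum, by 4.2 kcal/mol, both in electronic energy in the gas phase.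

Now for the barriers themselves, taken in the same order of levels. With the saddle point and the minima on both sides kept as optimised at B3LYP-D3(BJ)/def2-SVP, the barrier in electronic energy above the reactant at its lowest located minimum in the gas phase comes to 10.5 kcal/mol at B3LYP-D3(BJ)/def2-SVP, 9.0 kcal/mol at B3LYP-D3(BJ)/def2-TZVP, 13.2 kcal/mol at M06-2X/6-31G(d) and 14.7 kcal/mol at ωB97X-D/6-311+G(d,p).

That leaves the two ends of the step, the ring on one side and the diene with dinitrogen on the other. How much energy lies between them at each of these levels? The starting value is a -28.9 kcal/mol reaction energy in electronic energy between the separate, relaxed molecules of the two sides at B3LYP-D3(BJ)/def2-SVP in the gas phase. With the change of basis set alone comes a -34.6 kcal/mol reaction energy in electronic energy between the separate, relaxed molecules of the two sides at B3LYP-D3(BJ)/def2-TZVP//B3LYP-D3(BJ)/def2-SVP in the gas phase. The next level brings a -28.7 kcal/mol reaction energy in electronic energy between the separate, relaxed molecules of the two sides at M06-2X/6-31G(d)//B3LYP-D3(BJ)/def2-SVP in the gas phase. The last one gives a -30.7 kcal/mol reaction energy in electronic energy between the separate, relaxed molecules of the two sides at ωB97X-D/6-311+G(d,p)//B3LYP-D3(BJ)/def2-SVP in the gas phase.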